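`CC(=O)[C:3]#[N+:7][N-:9]C.CC[C:1]#[CH:5]`

An acetyl group sits on C3 of the nitrile imine `CC(=O)[C:3]#[N+:7][N-:9]C`, and a methyl group sits on N9 at the far end of the chain of C3, N7 and N9. N7 carries the formal positive charge and N9 the formal negative charge. The alkyne `CC[C:1]#[CH:5]` has an ethyl group on C1 and a hydrogen on C5. The whole step is drawn as `CC(=O)[C:3]#[N+:7][N-:9]C.CC[C:1]#[CH:5]>>CC[c:1]1[c:3](C(C)=O)[n:7][n:9](C)[cH:5]1`. The step drawn here, read from left to right, is a 1,3-dipolar cycloaddition of a nitrile imine to an alkyne.

Which atoms pair up? Two bonds form. C3-C1 joins the carbon bearing the acetyl group to the carbon bearing the ethyl group. N9-C5 joins the nitrogen bearing the methyl group to the terminal carbon of the alkyne.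

What becomes of the two triple bonds? C3-N7 and C1-C5 are each drawn triple in the reactants, and each is a bond of the new ring in the product.

What is new in the product? In `CC[c:1]1[cH:5][n:9](C)[n:7][c:3]1C(C)=O`, C3-C1 and N9-C5 close a five-membered ring that holds N7 and N9. The formal charges are gone, N9 is a ring nitrogen with three bonds, and N7 bears no substituent.

Gas phase, electronic energies, barriers from the complex of the two partners; the geometries come from B3LYP-D3(BJ)/def2-SVP. From B3LYP-D3(BJ)/def2-SVP to ωB97M-V/def2-TZVP this step's barrier goes from 10.7 kcal/mol to 12.8 kcal/mol: by +2.1 kcal/mol. Computed alike, 121 steps of its class show a median move of +1.7 kcal/mol; between +0.7 kcal/mol and +2.5 kcal/mol fall eight of ten moves: this step lies inside that span. The class's median added to the barrier at B3LYP-D3(BJ)/def2-SVP estimates the barrier at ωB97M-V/def2-TZVP for a next step computed alike, 1.0 kcal/mol being the allowance: among the steps counted the allowance covered eight of ten or more. With no median added, this step's two barriers, 10.7 kcal/mol and 12.8 kcal/mol, are 2.1 kcal/mol apart; the class's median added gives a sum of 12.4 kcal/mol, 0.4 kcal/mol away: within the allowance. This step belongs to the 121 steps counted.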